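Start with the bonds that have to be made, named by the atom labels in this reaction: `COC(=O)[c:7]1[n:10][n:9][cH:4][n:8][n:5]1.CC(C)[C:3]#[CH:11]>>COC(=O)[C@:7]12[N:10]=[N:9][C@H:4]([N:8]=[N:5]1)[C:3](C(C)C)=[CH:11]2`, where C7-C11 and C4-C3 form. As drawn, from left to right, this step is a Diels-Alder reaction of an azine with an alkyne.

What are the two molecules? The azine is a six-membered ring of four nitrogen atoms and two carbon atoms, running C7, N10, N9, C4, N8, N5. C7 bears a methyl ester group and C4 bears a hydrogen. The alkyne has a triple bond between C3 and C11. C3 bears an isopropyl group and C11, the end carbon, bears a hydrogen.

Which atoms meet? You join the ester-bearing C7 to the terminal C11, and the hydrogen-bearing C4 to the isopropyl-bearing C3.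

And what has to break? No bond is lost outright; the existing bonds change their order instead. In the ring, C7-N5, C7-N10, N8-C4 and N9-C4 each drop to a single bond, while N5-N8 and N10-N9 each rise to a double bond. C11-C3 is a triple bond in the alkyne and a double bond in the product.

What is new in the product? It is a bicycle with C7 and C4 as its bridgeheads, linked by three bridges of two atoms each: two of nitrogen and one of carbon.

Geometries from B3LYP-D3(BJ)/def2-SVP; on them electronic energies in the gas phase, barriers from the separated molecules. At B3LYP-D3(BJ)/def2-SVP this step's barrier is 9.0 kcal/mol, at ωB97M-V/def2-TZVP 13.1 kcal/mol: a move by +4.1 kcal/mol. The median move among 182 steps of its class computed alike is +4.5 kcal/mol; eight of ten of those steps lie between +3.6 kcal/mol and +5.9 kcal/mol: this step lies inside that span. The ωB97M-V/def2-TZVP barrier of a next step computed alike is estimated from its B3LYP-D3(BJ)/def2-SVP barrier by adding the class's median, and 1.4 kcal/mol is the allowance: eight of ten or more of the counted steps lay inside. The bare distance between this step's two barriers is 4.1 kcal/mol; the sum with the median is 13.5 kcal/mol, 0.4 kcal/mol the distance left: within the allowance. This step is one of the 182 steps counted.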